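Start with what sits on the reacting atoms in `CC(C)(C)[N:2]=[N+:6]=[N-:3].C[C:9](C)=[CH2:5]>>CC(C)(C)[N:2]1[N:6]=[N:3][CH2:5][C:9]1(C)C`. In the azide, N2 carries a tert-butyl group, N6 stands between N2 and N3, and N3 is the bare end of the chain. In the alkene, C9 carries two methyl groups, and C5 is a methylene end.

The step drawn here, read from left to right, is a 1,3-dipolar cycloaddition of an azide to an alkene.

Which bonds have to change? N2-C9 forms and N3-C5 forms, while C9-C5 drops to a single bond and N2-N6 drops to a single bond. The product ring holds five atoms: N2, N6, N3, C5 and C9. N2 and C9 are ring neighbours, so the tert-butyl group stands next to the two methyl groups.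

What would you expect from these structures alone? The forecaster reasoned that an alkene without a withdrawing group would leave a large orbital gap and react slowly. It expected the contact between the tert-butyl group and the two methyl groups to add a penalty to the barrier. The forecaster argued that trading two pi bonds for two new sigma bonds to carbon should pay off in energy. It expected the same contact in the product to trim that gain.

So how high is the barrier? Here the level is ωB97M-V/def2-TZVP//B3LYP-D3(BJ)/def2-SVP in the gas phase, energies are told in electronic energy and a barrier is measured from the separated molecules, save where something else is named. The calculation places this step at a barrier that comes to 22.4 kcal/mol above the separated molecules, in electronic energy at ωB97M-V/def2-TZVP//B3LYP-D3(BJ)/def2-SVP in the gas phase. On the height of this saddle point, the blind forecast of 24.0 kcal/mol for the barrier in electronic energy above the separated molecules at ωB97M-V/def2-TZVP//B3LYP-D3(BJ)/def2-SVP in the gas phase came out 1.6 kcal/mol too high, which counts as a hit.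

Now go through the kinds of energy, one at a time. What does zero-point energy do? With it, the step has a barrier that comes to 23.7 kcal/mol above the separated molecules, in electronic energy with zero-point energy at ωB97M-V/def2-TZVP//B3LYP-D3(BJ)/def2-SVP in the gas phase. The enthalpy of activation is the difference in enthalpy between the transition state and the starting molecules. For this step, the enthalpy value is a barrier that comes to 23.0 kcal/mol above the separated molecules, in enthalpy at ωB97M-V/def2-TZVP//B3LYP-D3(BJ)/def2-SVP in the gas phase. And free energy? With harmonic modes, you get a barrier that comes to 36.3 kcal/mol above the separated molecules, in free energy (harmonic, 1 atm) at ωB97M-V/def2-TZVP//B3LYP-D3(BJ)/def2-SVP in the gas phase. Treat the low modes after Grimme and you reach a barrier that comes to 36.7 kcal/mol above the separated molecules, in free energy (low modes after Grimme, 1 atm) at ωB97M-V/def2-TZVP//B3LYP-D3(BJ)/def2-SVP in the gas phase. Turn to the other standard state, and the step has a barrier that comes to 34.4 kcal/mol above the separated molecules, in free energy (harmonic, 1 M) at ωB97M-V/def2-TZVP//B3LYP-D3(BJ)/def2-SVP in the gas phase. The last combination is a barrier that comes to 34.8 kcal/mol above the separated molecules, in free energy (low modes after Grimme, 1 M) at ωB97M-V/def2-TZVP//B3LYP-D3(BJ)/def2-SVP in the gas phase.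

Where does the count begin? Take the other starting point, and the step has a barrier that comes to 26.8 kcal/mol above the complex of the two partners, in electronic energy at ωB97M-V/def2-TZVP//B3LYP-D3(BJ)/def2-SVP in the gas phase. The free-energy counterpart is a barrier that comes to 29.1 kcal/mol above the complex of the two partners, in free energy (low modes after Grimme, 1 M) at ωB97M-V/def2-TZVP//B3LYP-D3(BJ)/def2-SVP in the gas phase. Now compare the two zeros: counted from the complex of the two partners the barrier in electronic energy at B3LYP-D3(BJ)/def2-SVP in the gas phase is 5.5 kcal/mol higher than counted from the separated molecules. One caution: in a basis of this size each partner borrows the other's basis functions once the two are close, which lowers the complex and the transition state by a few kcal/mol against the separated molecules (basis-set superposition).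

Where does the step lead?

The path has a -16.8 kcal/mol reaction energy between the minima at the two ends of the path, in electronic energy at B3LYP-D3(BJ)/def2-SVP in the gas phase.

The path also has a -21.4 kcal/mol reaction energy between the minima at the two ends of the path, in electronic energy at ωB97M-V/def2-TZVP//B3LYP-D3(BJ)/def2-SVP in the gas phase.

The step has a -25.7 kcal/mol reaction energy between the separate, relaxed molecules of the two sides, in electronic energy at ωB97M-V/def2-TZVP//B3LYP-D3(BJ)/def2-SVP in the gas phase.

The blind forecast of -20.0 kcal/mol for the reaction energy in electronic energy between the separate, relaxed molecules of the two sides at ωB97M-V/def2-TZVP//B3LYP-D3(BJ)/def2-SVP in the gas phase came out 5.7 kcal/mol too high.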